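All right, let us stand at the reactant end of the path and write the whole step on the board: `[BH3-:8][NH3+:4].COc1cccc([C:6](C(F)(F)F)=[O:2])c1>>[BH2:8][NH2:4].COc1cccc([C@@H:6](C(F)(F)F)[OH:2])c1`.

The step drawn here, read from left to right, is a transfer of two hydrogens from an amine borane to a carbonyl group.

We take the left partner, `[BH3-:8][NH3+:4]`, slowly. B8 and N4 are joined to each other. B8 carries three hydrogens and a formal negative charge, and N4 carries three hydrogens and a formal positive charge. Of these hydrogens we name two after the atoms they start on, H8 on B8 and H4 on N4. In the right partner, `COc1cccc([C:6](=[O:2])C(F)(F)F)c1`, the carbonyl carbon is C6. It carries the trifluoromethyl group, a six-membered ring with a methoxy group on it, and O2 through a double bond.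

Now we compare the two sides of the arrow. H8 ends up on C6, and H4 ends up on O2. So two bonds form, H8-C6 and H4-O2, and two break, B8-H8 and H4-N4. C6-O2 drops to a single bond. On the right of the arrow stand `BN` and the alcohol `COc1cccc([C@H](O)C(F)(F)F)c1`.

Several things stay open for us: where the transition state lies, how high it stands, and how those bonds keep pace with one another.

We fix our conventions now: unless something else is named, an energy here is an electronic energy at B3LYP-D3(BJ)/def2-SVP in the gas phase, and a barrier is counted from the complex of the two partners. The bond orders are of Wiberg's kind, in the IAO basis.

We mark H4 and H8 on the board and watch the bonds they make and break: 1% into the stretch of the path in which the bonds change, the electronic energy at B3LYP-D3(BJ)/def2-SVP in the gas phase stands at 4.3 kcal/mol above the complex of the two partners; H4-O2 is 1.75 Å long (bond order 0.08), H8-C6 is 2.07 Å long (0.06), H4-N4 is 1.04 Å long (0.82), B8-H8 is 1.23 Å long (0.89).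

Where does the transition state lie on this stretch? The transition state lies at 43% of the stretch of the path in which the bonds change, and judged by how far the bond changes have come, the transition state is early.

How high is that point? The computed climb to it is a barrier in electronic energy above the complex of the two partners at B3LYP-D3(BJ)/def2-SVP in the gas phase that comes to 8.6 kcal/mol. Right beside it we set a barrier in electronic energy above the complex of the two partners at ωB97M-V/def2-TZVP//B3LYP-D3(BJ)/def2-SVP in the gas phase that comes to 11.8 kcal/mol.

Now we take the two bonds at H4. Do H4-O2 and H4-N4 change one after the other or together? Along the path H4-O2 and H4-N4 change together. The path has a single stage.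

At what point of the stretch does each of these two bonds reach the midpoint of its change? H4-O2 reaches half of its change at 51% of the stretch of the path in which the bonds change, and H4-N4 reaches half of its change at 51% of that stretch.

And the two bonds at H8? B8-H8 reaches half of its change at 45% of that stretch, and H8-C6 reaches half of its change at 46% of that stretch.

How do B8-H8 and H4-N4 stand against each other at the saddle point? At the transition state, H4-N4 is less advanced than B8-H8.

We come back to H4-O2 and H8-C6, the two new bonds, and to H4-N4 and B8-H8: 100% into the stretch of the path in which the bonds change, the electronic energy at B3LYP-D3(BJ)/def2-SVP in the gas phase stands at 12.2 kcal/mol below the complex of the two partners; H4-O2 is 0.98 Å long (bond order 0.79), H8-C6 is 1.11 Å long (0.84), H4-N4 is 1.94 Å long (0.08), B8-H8 is 1.87 Å long (0.07).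

At 100% of that stretch the path is not yet at its end: the energy there lies 7.4 kcal/mol above the minimum at the product end of the path. The calculation gives a reaction energy in electronic energy between the minima at the two ends of the path at B3LYP-D3(BJ)/def2-SVP in the gas phase that comes to -19.6 kcal/mol.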